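We stand at the board and start from the ring as drawn: `FC(F)(F)[C:6]1=[CH:5][CH:2]=[CH:4][C@H:8]1[SiH3:9]>>FC(F)(F)[C:6]1=[CH:8][C@H:4]([SiH3:9])[CH:2]=[CH:5]1`. Both sides hold a five-membered carbon ring with a trifluoromethyl group on C6. On the left, C8 carries the silyl group and one hydrogen, and its ring neighbours are C4 and C6. So the silyl group begins right next to the carbon that bears the trifluoromethyl group. C4, the other neighbour, carries one hydrogen. On the right the silyl group stands on C4, and C8 is a ring carbon with one hydrogen.

Reading across, Si9-C4 forms and Si9-C8 breaks. In the ring, C8-C6 rises to a double bond and C2-C5 rises to a double bond, while C4-C2 drops to a single bond and C5-C6 drops to a single bond.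

As drawn, from left to right, this step is a [1,5]-sigmatropic shift of a silyl group around a cyclopentadiene ring.

That leaves us with three open questions. How high is the saddle point above the reactant? What energy lies between the two sides? And how far do those two numbers differ from one level to another?

The saddle point and the minima on both sides were optimised at B3LYP-D3(BJ)/def2-SVP, and every other level we take up is a single point on those structures. The level is B3LYP-D3(BJ)/def2-SVP in the gas phase and the energies are given in electronic energy, unless something else is named; a barrier is counted from the reactant at its lowest located minimum.

We begin with the level of the geometry, where the calculation arrives at a 14.4 kcal/mol barrier in electronic energy above the reactant at its lowest located minimum at B3LYP-D3(BJ)/def2-SVP in the gas phase. Between the two sides it finds a reaction energy of 1.2 kcal/mol in electronic energy between the separate, relaxed molecules of the two sides at B3LYP-D3(BJ)/def2-SVP in the gas phase.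

The next single point goes on the board. What comes out for the saddle point there? This single point returns a 14.4 kcal/mol barrier in electronic energy above the reactant at its lowest located minimum at B3LYP/6-31G(d)//B3LYP-D3(BJ)/def2-SVP in the gas phase. For the two sides we write down a reaction energy of 0.8 kcal/mol in electronic energy between the separate, relaxed molecules of the two sides at B3LYP/6-31G(d)//B3LYP-D3(BJ)/def2-SVP in the gas phase. Set against B3LYP-D3(BJ)/def2-SVP, B3LYP/6-31G(d)//B3LYP-D3(BJ)/def2-SVP moves the barrier, counted from the reactant at its lowest located minimum, by 0.0 kcal/mol, which counts as about the same, both in electronic energy in the gas phase.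

Now we turn to another single point and ask the same two things. The saddle point comes out with a 12.1 kcal/mol barrier in electronic energy above the reactant at its lowest located minimum at M06-2X/6-311+G(d,p)//B3LYP-D3(BJ)/def2-SVP in the gas phase. The two sides are separated by a reaction energy of 0.3 kcal/mol in electronic energy between the separate, relaxed molecules of the two sides at M06-2X/6-311+G(d,p)//B3LYP-D3(BJ)/def2-SVP in the gas phase. Set against B3LYP-D3(BJ)/def2-SVP, M06-2X/6-311+G(d,p)//B3LYP-D3(BJ)/def2-SVP lowers the barrier, counted from the reactant at its lowest located minimum, by 2.3 kcal/mol, both in electronic energy in the gas phase.

One single point remains on the board. What does it give for the step? Here the calculation yields a 13.1 kcal/mol barrier in electronic energy above the reactant at its lowest located minimum at ωB97X-D/def2-TZVP//B3LYP-D3(BJ)/def2-SVP in the gas phase. For the two sides we note a reaction energy of -0.2 kcal/mol in electronic energy between the separate, relaxed molecules of the two sides at ωB97X-D/def2-TZVP//B3LYP-D3(BJ)/def2-SVP in the gas phase. Set against B3LYP-D3(BJ)/def2-SVP, ωB97X-D/def2-TZVP//B3LYP-D3(BJ)/def2-SVP lowers the barrier, counted from the reactant at its lowest located minimum, by 1.3 kcal/mol, both in electronic energy in the gas phase.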